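`C[C:3](=[CH2:1])[C:9](Cl)=[CH2:4].[CH2:6]=[O:5]`

Question: what does exchanging chlorine for fluorine on C9 of the diene do to the barrier of its ring closure with formaldehyde, and what does each transition state look like?

Read the structures as drawn. The chloro diene is `C=C(C)C(=C)Cl`, the fluoro diene is `C=C(C)C(=C)F`, and the other reactant is `C=O` in both cases. The whole reaction of the chloro member is `C[C:3](=[CH2:1])[C:9](Cl)=[CH2:4].[CH2:6]=[O:5]>>C[C:3]1=[C:9](Cl)[CH2:4][O:5][CH2:6][CH2:1]1`. The bonds C1-C6 and C4-O5 form, and the product contains a six-membered ring. The halogen sits on C9, an inner carbon of the diene. C9 takes part in neither new bond, and it is the direct neighbour of C4, the end that becomes bonded to O5. A methyl group sits on C3 in both members.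

The forecaster reasoned that positive character would gather on the allylic part made of C4, C9 and C3. It argued that fluorine should donate a lone pair into a depleted neighbouring carbon orbital better than chlorine, but it was mistaken to apply this to C9, since the depleted orbital of such an allylic unit lies on its ends, C3 and C4, and not on its middle carbon. The forecaster judged that the inductive pull of fluorine would be diluted over the whole diene. It thought that the greater size of chlorine would twist the diene and add a cost on the way to the reactive arrangement. The forecaster therefore expected the fluoro member to have the lower barrier, by a small margin.

On the energies, barriers are counted from the separated molecules; unless something else is named they are given in electronic energy, in the gas phase, at ωB97M-V/def2-TZVP//B3LYP-D3(BJ)/def2-SVP. As to which member lies below the other, the blind forecast that the fluoro member would have the lower barrier does not hold: the barrier in electronic energy above the separated molecules at ωB97M-V/def2-TZVP//B3LYP-D3(BJ)/def2-SVP in the gas phase for the chloro member, 22.3 kcal/mol, is lower than that for the fluoro member, 24.6 kcal/mol. The barrier in electronic energy above the separated molecules at ωB97M-V/def2-TZVP//B3LYP-D3(BJ)/def2-SVP in the gas phase of the fluoro member lies 2.3 kcal/mol above that of the chloro member. For the size of the gap, the blind forecast of 1.5 kcal/mol for the gap by which the fluoro member would lie below the other, both barriers taken in electronic energy above the separated molecules at ωB97M-V/def2-TZVP//B3LYP-D3(BJ)/def2-SVP in the gas phase, came out 3.8 kcal/mol too large.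

Now the transition states. The halogen stands next to C4, and the bond to ask about at the start is C4-O5. In the optimised structures, C4-O5 at the transition state of the fluoro member, 2.12 Å, is longer than that bond at the transition state of the chloro member, 2.08 Å. At the other end of the diene, C1-C6 at the transition state of the chloro member, 2.01 Å, is longer than that bond at the transition state of the fluoro member, 1.96 Å. For the progress of the bonds, the bond orders are of Wiberg's kind, in the IAO basis, at B3LYP-D3(BJ)/def2-SVP. On that measure, the two members are about the same in the share of its change in bond order that C1-C6 has made and the share of its change in bond order that C4-O5 has made, all at the transition state. Within the fluoro structure, at the transition state of the fluoro member, C4-O5 is less advanced than C1-C6. Along the path, the transition state is central in both members. Where the step ends, the reaction energy in electronic energy between the separate, relaxed molecules of the two sides at ωB97M-V/def2-TZVP//B3LYP-D3(BJ)/def2-SVP in the gas phase for the fluoro member, -31.0 kcal/mol, is higher than that for the chloro member, -34.0 kcal/mol. With the method of the geometries itself, the barrier in electronic energy above the separated molecules at B3LYP-D3(BJ)/def2-SVP in the gas phase for the chloro member, 16.7 kcal/mol, is lower than that for the fluoro member, 18.9 kcal/mol.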